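`C(c1cc(C(F)(F)F)cc(c1)[C@@H](C)O[C@H]1CN2C(C=[C:7]([CH:4]3[CH2:6][CH2:1][O:3][CH2:2][CH2:5]3)C[C@H]2[C@@H]1c1ccc(F)cc1)=O)(F)(F)F`

The moving part is the saturated ether ring C5-C2-O3-C1-C6-C4. I trace it on the drawing.

`C(c1cc(C(F)(F)F)cc(c1)[C@@H](C)O[C@H]1CN2C(C=[C:7]([CH:4]3[CH2:6][CH2:1][O:3][CH2:2][CH2:5]3)C[C@H]2[C@@H]1c1ccc(F)cc1)=O)(F)(F)F`

I walk the ring atom by atom. O3 sits between C2 and C1. C5 and C6 are plain methylenes, and C2 and C1 are too. Only C4 carries anything. Its substituent hangs from the bond C4-C7. C7 is an alkene carbon inside the unsaturated lactam ring. That lactam is fused to a saturated nitrogen ring, which holds a fluorophenyl group and an ether oxygen. Further out I see a phenyl ring with trifluoromethyl groups. None of that touches the ether ring. All of it lies beyond C7. The motion is a tetrahydropyran ring moving out of its chair. I set the frame for the numbers next. OrbMol v2 (a neural network potential) yielded both energies and geometries.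

The forecaster, shown only the drawing and the motion, began from an unsubstituted saturated ring of this size. It reasoned that leaving the chair meant passing through a half-chair-like region, where several ring torsions were forced towards eclipsing while the ring angles strained, a cost that was mostly torsional. It judged that O3 removed hydrogen eclipsing around its bonds while the shorter carbon-oxygen bonds tightened the ring, and that these effects roughly cancelled, leaving a barrier near that of the all-carbon ring. It took the substituent on C4 as the only perturbation, and thought that C7 could stay pseudo-equatorial in the twist-boat and rotate its flat shape away from the hydrogens on C5 and C6. It allowed a little extra cost from contacts with the vinyl hydrogen and the neighbouring methylene, if the twist changed the rotamer about C4-C7. It treated the distant aryl and ether groups as spectators, and settled on a twist-boat well above the chair and a barrier a little beyond the all-carbon value.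

Now I turn to the calculation. What are the ends of this step? A chair stands at the start and a twist-boat at the end. Where does the substituent sit at the start? In the chair, C7 on C4 is equatorial. The potential was built to copy ωB97M-V in def2-TZVPD. I take the energies in order along the path. Gas-phase electronic energy is meant, counted from the starting minimum, unless said otherwise. The path passes through a saddle point 10.2 kcal/mol above the start in electronic energy. One initial conformer underlies the barrier. On the barrier in electronic energy the forecaster offered 10.8 kcal/mol, which is 0.6 kcal/mol too high. I note 9.8 kcal/mol as the free energy of activation at 298 K (low modes after Grimme). What does the ring do on the way? The total pucker of the ring goes from 0.57 Å in the chair to 0.60 Å at the top of the barrier and to 0.78 Å in the twist-boat. Where does the step end? The step ends 5.2 kcal/mol above its start in electronic energy. The guess of 6.2 kcal/mol for the end minus the start in electronic energy came out 1.0 kcal/mol too high. In free energy at 298 K the end lies at 5.0 kcal/mol against the start. That leaves a barrier of 5.0 kcal/mol in electronic energy for the way back. I stop at this minimum. This is the first leg of a ring inversion; the way on to the other chair was not computed.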